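One azide and one alkene, and each reacting atom except the azide's open end has a group on it or beside it: `Fc1c(F)c(F)c([N:8]=[N+:4]=[N-:9])c(F)c1F.CO/[CH:7]=[CH:5]/[N+](=O)[O-]>>CO[C@@H:7]1[N:8](c2c(F)c(F)c(F)c(F)c2F)[N:4]=[N:9][C@H:5]1[N+](=O)[O-]`. The azide is a chain of three nitrogens. N8 is bonded to the ring, N4 stands in the middle and N9 is the open end. That ring is a benzene ring with five fluorines on it, and two of them sit on the carbons right beside the carbon that holds N8. The alkene has one hydrogen on each carbon. C7 carries the methoxy group, through its oxygen. C5 carries the nitro group, through its nitrogen. In the drawing N8 ends up on the methoxy carbon C7 and N9 on the nitro carbon C5.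

The step drawn here, read from left to right, is a 1,3-dipolar cycloaddition of an azide to an alkene.

Two bonds form, N8-C7 and N9-C5, while C7-C5 and N8-N4 each drop to a single bond. Both new bonds run from a nitrogen of the azide to a carbon of the alkene. N4 gets no new bond to carbon. The product has a five-membered ring of three nitrogens and two carbons. The fluorinated ring, the methoxy group and the nitro group all stay on the atoms that held them.

For the numbers that come next, the level is B3LYP-D3(BJ)/def2-SVP in the gas phase, the energies are given in electronic energy and a barrier is counted from the complex of the two partners, unless something else is named. By bond order is meant the Wiberg bond order in the IAO basis.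

The atoms to watch along the path are the pairs N8 and C7, and N9 and C5. 1% into the stretch of the path in which the bonds change, the electronic energy at B3LYP-D3(BJ)/def2-SVP in the gas phase stands at 14.2 kcal/mol above the complex of the two partners; N8-C7 is 2.47 Å long (bond order 0.06), N9-C5 is 2.63 Å long (0.04).

Where does the transition state lie? The transition state is reached at 45% of the stretch of the path in which the bonds change. And how high is it? The climb there comes out as a barrier of 24.5 kcal/mol above the complex of the two partners, in electronic energy at B3LYP-D3(BJ)/def2-SVP in the gas phase. Beside it stands a barrier of 27.2 kcal/mol above the complex of the two partners, in electronic energy at ωB97M-V/def2-TZVP//B3LYP-D3(BJ)/def2-SVP in the gas phase.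

Is this transition state early or late? Early or late is judged here by the bond orders: on average the two forming bonds have come 36% of their way at the transition state (early under 40%, late over 60%), which makes it early; the place on the way, in per cent of the stretch, is a second measure. The path has a single stage.

Now back to the same four atoms, N8, C7, N9 and C5. 73% into the stretch of the path in which the bonds change, the electronic energy at B3LYP-D3(BJ)/def2-SVP in the gas phase stands at 14.7 kcal/mol above the complex of the two partners; N8-C7 is 1.83 Å long (bond order 0.62), N9-C5 is 1.78 Å long (0.75). The point at 73% of that stretch is not the path's end: its energy stands 23.6 kcal/mol above the minimum at the product end of the path. The step comes out at a -8.9 kcal/mol reaction energy between the minima at the two ends of the path, in electronic energy at B3LYP-D3(BJ)/def2-SVP in the gas phase.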